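The reaction as drawn is `CC=[C:1]=[O:9].C[C:8](Cl)=[C:4]=O>>C/C=[C:1]1/[O:9][C:4](=O)[C@:8]1(C)Cl`. On the left, C1 is doubly bonded to O9 and to a carbon that bears a methyl group and a hydrogen. In the other molecule, C8 bears a methyl group and a chlorine atom and is doubly bonded to C4, which holds an oxygen of its own by a further double bond. The product contains a four-membered ring. C8-C1 is a new bond and C4-O9 is a new bond, while C8-C4 drops to a single bond and C1-O9 drops to a single bond. The step drawn here, read from left to right, is a [2+2] cycloaddition of two ketenes to a 4-alkylidene beta-lactone (the diketene type).

How high is the saddle point between these two ends? Can one number say so, and what must a quoted barrier declare about itself? For the figures that now enter, what follows is electronic energy at ωB97M-V/def2-TZVP on geometries from B3LYP-D3(BJ)/def2-SVP in the gas phase wherever nothing else is named, with each barrier counted from the separated molecules. On that footing the calculation gives the step a barrier in electronic energy above the separated molecules at ωB97M-V/def2-TZVP//B3LYP-D3(BJ)/def2-SVP in the gas phase that comes to 22.3 kcal/mol.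

Each further kind of energy places the same saddle point anew. The next rung of the ladder is a barrier in electronic energy with zero-point energy above the separated molecules at ωB97M-V/def2-TZVP//B3LYP-D3(BJ)/def2-SVP in the gas phase that comes to 23.1 kcal/mol. Above that rung comes a barrier in enthalpy above the separated molecules at ωB97M-V/def2-TZVP//B3LYP-D3(BJ)/def2-SVP in the gas phase that comes to 22.5 kcal/mol. The ladder continues with a barrier in free energy (harmonic, 1 atm) above the separated molecules at ωB97M-V/def2-TZVP//B3LYP-D3(BJ)/def2-SVP in the gas phase that comes to 35.9 kcal/mol. Once the low modes are treated anew, the step carries a barrier in free energy (low modes after Grimme, 1 atm) above the separated molecules at ωB97M-V/def2-TZVP//B3LYP-D3(BJ)/def2-SVP in the gas phase that comes to 36.3 kcal/mol.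

The standard state of a free energy for a dissolved species is unit molar concentration, in place of a fixed gas pressure. With that reference the computed step has a barrier in free energy (low modes after Grimme, 1 M) above the separated molecules at ωB97M-V/def2-TZVP//B3LYP-D3(BJ)/def2-SVP in the gas phase that comes to 34.4 kcal/mol. Its harmonic partner is a barrier in free energy (harmonic, 1 M) above the separated molecules at ωB97M-V/def2-TZVP//B3LYP-D3(BJ)/def2-SVP in the gas phase that comes to 34.0 kcal/mol.

There remains the starting point of the count. From where else can the path be read? This reading of the saddle point carries a barrier in electronic energy above the complex of the two partners at ωB97M-V/def2-TZVP//B3LYP-D3(BJ)/def2-SVP in the gas phase that comes to 26.3 kcal/mol. Its counterpart at the standard state just described is a barrier in free energy (low modes after Grimme, 1 M) above the complex of the two partners at ωB97M-V/def2-TZVP//B3LYP-D3(BJ)/def2-SVP in the gas phase that comes to 28.3 kcal/mol.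

How far apart do the two zeros lie? Counted from the complex of the two partners the barrier in electronic energy at B3LYP-D3(BJ)/def2-SVP in the gas phase is 6.1 kcal/mol higher than counted from the separated molecules. One caution: in a basis of this size each partner borrows the other's basis functions once the two are close, which lowers the complex and the transition state by a few kcal/mol against the separated molecules (basis-set superposition).

The step ends at the drawn product, and the calculation assigns it a reaction energy in electronic energy between the minima at the two ends of the path at ωB97M-V/def2-TZVP//B3LYP-D3(BJ)/def2-SVP in the gas phase that comes to -32.2 kcal/mol. Beside that stands a reaction energy in electronic energy between the minima at the two ends of the path at B3LYP-D3(BJ)/def2-SVP in the gas phase that comes to -30.0 kcal/mol.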